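What does the step `c1cc([C@@H:2]([F:4])[CH2:5][SiH3:8])ccn1>>[F:4][SiH3:8].c1cc([CH:2]=[CH2:5])ccn1` make and break, and what sits at its reacting atoms?

The step drawn here, read from left to right, is a four-centre beta-elimination of a 2-substituted ethylsilane.

The bond to be made is Si8-F4, and the two bonds to be broken are Si8-C5 and C2-F4. C5-C2 rises to a double bond. On the left stands one molecule, a pyridine ring carrying a two-carbon side chain on the ring carbon para to the ring nitrogen. The ring-bound carbon of that chain, C2, is a stereocentre: it bears F4, one hydrogen, the ring and C5. C5 is a methylene carbon, bonded to C2 and to Si8. Si8 is the silicon of a silyl group and carries three hydrogens beside C5. On the right stand two molecules. One is fluorosilane, in which Si8 has three hydrogens and F4; F4 passes from C2 to Si8. The other is a vinylpyridine, the same ring now bearing a vinyl group: C2 carries the ring and one hydrogen, and C5 is a terminal methylene carbon. The stereocentre at C2 is gone.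

Both levels are run on one set of geometries, from B3LYP-D3(BJ)/def2-SVP; the energies are electronic, in the gas phase; by reaction energy is meant the difference between the separate, relaxed molecules of the two sides. The reaction energy of this step is -9.7 kcal/mol at B3LYP-D3(BJ)/def2-SVP, -19.2 kcal/mol at B3LYP-D3(BJ)/def2-TZVP; the shift is -9.5 kcal/mol. Among the 158 steps counted for this class, the median shift is -4.9 kcal/mol, with eight of ten between -9.4 kcal/mol and -3.4 kcal/mol; this step is among those counted and lies under that span. For a further step in this class, take 4.9 kcal/mol off its reaction energy at B3LYP-D3(BJ)/def2-SVP to estimate the one at B3LYP-D3(BJ)/def2-TZVP, usually to within 4.5 kcal/mol, as far as that span reaches from the median; what the margin covers is the shift's spread among the counted steps, not the error of either level. Worked on this step, -9.7 kcal/mol less 4.9 kcal/mol makes -14.6 kcal/mol; at B3LYP-D3(BJ)/def2-TZVP the calculation gives -19.2 kcal/mol; 4.6 kcal/mol apart, outside the margin.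

How often such an estimate holds was counted on some computed cases of the class; for further cases it may hold less often.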